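`O=[c:6]1[o:8][c:7](-c2ccc(-c3ccc(Br)cc3)s2)[n:4][s:5]1`

The bonds to account for are C7-O8, S5-C6, C7-N4 and C6-O8, in the reaction `O=[c:6]1[o:8][c:7](-c2ccc(-c3ccc(Br)cc3)s2)[n:4][s:5]1>>O=[C:6]=[O:8].Brc1ccc(-c2ccc([C:7]#[N+:4][S-:5])s2)cc1`. As drawn, from left to right, this step is a loss of carbon dioxide from a 1,3,4-oxathiazol-2-one to a nitrile sulfide.

The reactant holds a five-membered ring, read around as C6, O8, C7, N4 and S5, with S5 closing back onto C6. C6 is the carbonyl carbon of this ring: it carries an exocyclic oxygen by a double bond and has O8 and S5 as its ring neighbours. C7 stands between O8 and N4, and its third neighbour is a carbon of a thiophene ring. That thiophene is substituted at both carbons next to its sulfur: one is joined to C7, the other to a phenyl ring that has a bromine para to the link between the two rings. N4 has C7 and S5 as its neighbours, and S5 has N4 and C6; neither bears a hydrogen or a substituent. The thiophene and the bromophenyl group are drawn the same on both sides of the arrow.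

Two bonds break, C7-O8 and S5-C6, and no bond forms between atoms that were apart. The ring is thereby divided into two fragments: C6 with O8 and the exocyclic oxygen, and C7 with N4, S5 and the aryl chain. C6-O8 rises to a double bond, and C6 now bears two doubly bonded oxygens in `O=C=O`. In `[S-:5][N+:4]#[C:7]c1ccc(-c2ccc(Br)cc2)s1`, C7-N4 is drawn as a triple bond, N4 carries a formal positive charge, and S5, now terminal, carries a formal negative charge.

B3LYP-D3(BJ)/def2-SVP for energies, geometries and harmonic frequencies alike, an ideal gas at 298.15 K and 1 atm; in this class one molecule passes through the saddle point, and barriers count from the reactant at its lowest located minimum. Added here are the changes in zero-point energy and thermal enthalpy and the entropy term, which is minus the temperature times the change in entropy. A correction of -3.7 kcal/mol leads from 33.9 kcal/mol in electronic energy to 30.2 kcal/mol in free energy. The entropy term alone comes to -2.2 kcal/mol: a single molecule keeps its translation and nearly all its rotation on the way to the saddle point. 197 reactions counted for the class: a median correction of -3.4 kcal/mol, four in five between -4.0 kcal/mol and -2.9 kcal/mol; here it lies inside that range. What to try on a further reaction of the class: take off 3.4 kcal/mol, allow a margin of 0.6 kcal/mol; at least four cases in five stayed inside that. Here: 30.5 kcal/mol with the median correction, 30.2 kcal/mol by the calculation: 0.3 kcal/mol apart, inside the margin.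

How often such an estimate holds was counted on some computed cases of the class; for further cases it may hold less often.

B3LYP-D3(BJ)/def2-SVP puts this step's electronic barrier too low: on the same geometries ωB97M-V/def2-TZVP gives 42.2 kcal/mol.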